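Question: for the shift of a hydrogen atom in `C=C(C)/[C:2](N)=[CH:8]/[NH2:5]` that gives `C=C(C)C(N)[C-]=[NH2+]`, describe which bonds change and follow the reaction along its path from the reactant end to the product end.

Answer. Two bonds carry the event as drawn: C2-H8 forms and C8-H8 breaks. In labelled form the reaction is `C=C(C)/[C:2](N)=[CH:8]/[NH2:5]>>C=C(C)[CH:2](N)[C-:8]=[NH2+:5]`. In the reactant, H8 sits on C8, the carbon that also bears the amino nitrogen N5. C8 is joined by a double bond to C2, and C2 carries a second amino group and the propenyl group. In the product, the former H8 stands on C2, which now has four single bonds. C8 keeps only two neighbours, C2 and N5, and is drawn with a negative formal charge, while N5 is drawn with a positive one. So C2-C8 drops to a single bond, and N5-C8 rises to a double bond. H8 moves between two carbons that are bonded to each other, so the reacting atoms C2, C8 and H8 close a ring of three atoms at the transition state.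

Four things are open. Where does H8 stand at the two ends of the stretch in which the bonds change? Where in that stretch does the transition state lie? Do the bonds change in one go or in separate stages? How high is the barrier?

Two conventions come in at this place. For the energies, the level is B3LYP-D3(BJ)/def2-SVP in the gas phase and the energies are given in electronic energy, unless something else is named; a barrier is counted from the minimum at the reactant end of the path. For the bonds, by bond order is meant the Wiberg bond order in the IAO basis.

The place to look near the start of the stretch is H8 and its distances to the two carbons. The calculation gives this position: 7% into the stretch of the path in which the bonds change, the electronic energy at B3LYP-D3(BJ)/def2-SVP in the gas phase stands at 38.6 kcal/mol above the minimum at the reactant end of the path; C2-H8 is 1.75 Å long (bond order 0.06), C8-H8 is 1.14 Å long (0.86).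

Next comes the location of the saddle point. According to the calculation, the transition state comes at 41% of the stretch of the path in which the bonds change. In terms of the bonds, judged by how far the bond changes have come, the transition state is central. For the new bond to hydrogen, C2-H8 reaches half of its change at 42% of the stretch of the path in which the bonds change. For the old one, C8-H8 reaches half of its change at 38% of that stretch. On the question of stages, along the path the bonds change in one stage.

The height of the saddle point is the next item. The calculation gives a 60.2 kcal/mol barrier in electronic energy above the minimum at the reactant end of the path at B3LYP-D3(BJ)/def2-SVP in the gas phase. With energies taken at a second level on the same geometries, the calculation gives a 57.5 kcal/mol barrier in electronic energy above the minimum at the reactant end of the path at ωB97M-V/def2-TZVP//B3LYP-D3(BJ)/def2-SVP in the gas phase.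

What remains is the product end of the stretch, where the same two distances from H8 are to be read again, along with the energy of the molecule there. The calculation places the atoms as follows: 98% into the stretch of the path in which the bonds change, the electronic energy at B3LYP-D3(BJ)/def2-SVP in the gas phase stands at 47.0 kcal/mol above the minimum at the reactant end of the path; C2-H8 is 1.14 Å long (bond order 0.85), C8-H8 is 1.94 Å long (0.04).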